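Propanol and an imine react as `CC[CH2:5][OH:8].[H]/N=[CH:7]/[CH:4](C)C>>CC[CH:5]=[O:8].C[CH2:4]C.N=[CH2:7]`, giving an aldehyde, propane and methanimine. How high is the barrier, and what is the reaction energy? Bond orders (Wiberg, IAO basis) and IAO charges are ours, at B3LYP-D3(BJ)/def2-SVP on the geometries of the RGD1 data set. The saddle point and the energies are that set's own: electronic energies at B3LYP-D3/TZVP in the gas phase, each side as the set optimised it, each molecule on its own. The set assigned the saddle point to this reaction with a trained classifier, and it reports no path followed from it at a DFT level.

The solution begins with the drawn structures. In the alcohol `CC[CH2:5][OH:8]`, C5 carries H5 and is bonded to O8, which carries H8. In the imine `[H]/N=[CH:7]/[CH:4](C)C`, the imine carbon C7 is bonded to C4, the carbon that bears two methyl groups. In the products the former H5 sits on C7 and the former H8 sits on C4, while C4 and C7 belong to different molecules. Thus C7-H5 forms and C4-H8 forms; C5-H5 breaks, O8-H8 breaks and C4-C7 breaks; C5-O8 rises to a double bond. The reacting atoms C5, H5, C7, C4, H8 and O8 close a ring of six atoms at the transition state.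

How are the two hydrogens placed between their partners there? The optimised saddle point has lengths of 1.31 Å for C7-H5 and 1.54 Å for C4-H8 and 1.31 Å for C5-H5 and 1.10 Å for O8-H8 and 2.31 Å for C4-C7 at the transition state. How far has each hydrogen transfer come? For the hydrogen on carbon, C5-H5 has made 52% of its change in bond order, and C7-H5 has made 52% of its change in bond order. For the hydrogen on oxygen, O8-H8 has made 34% of its change in bond order, and C4-H8 has made 29% of its change in bond order. What of the carbon-carbon bond that is cut? Here C4-C7 has made 63% of its change in bond order. Where does the saddle point stand overall? In the computed bond orders the several forming and breaking bonds have made 46% of their change in bond order on average, and the transition state is central.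

How much energy does this six-atom ring demand? The calculation finds a 90.6 kcal/mol barrier above the separate reactants. The balance between the two sides comes out as a reaction energy of 11.6 kcal/mol. The back reaction has a reverse barrier of 79.0 kcal/mol above the separate products.

The answer: a barrier of 90.6 kcal/mol above the separate reactants at B3LYP-D3/TZVP; a reaction energy of 11.6 kcal/mol at B3LYP-D3/TZVP.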